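The bonds to be made and broken can be read from `C=C/[C:6](OCC)=[CH:2]\[CH:3]=[CH:7]/[CH3:1]>>C=C[C@@H:6](OCC)/[CH:2]=[CH:3]\[CH:7]=[CH2:1]`: H1-C6 has to form, and H1-C1 has to break. The step drawn here, read from left to right, is a [1,5]-sigmatropic hydrogen shift.

H1 starts on C1, the methyl carbon at one end of the chain, and ends on C6, which carries the ethoxy group and a vinyl group at the other end. The drawing changes along the chain as well: C2-C6 drops to a single bond, C3-C2 rises to a double bond, C7-C3 drops to a single bond and C1-C7 rises to a double bond.

The saddle point and the minima on both sides were optimised at B3LYP-D3(BJ)/def2-SVP. Two questions are open. How high is the barrier for carrying H1 from C1 to C6, and how far does that number differ when other levels are applied as single points on those geometries?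

Energies need a convention: energies are given in electronic energy at B3LYP-D3(BJ)/def2-SVP in the gas phase and a barrier is counted from the reactant at its lowest located minimum, unless something else is named. The transfer of H1 faces a barrier of 44.2 kcal/mol above the reactant at its lowest located minimum, in electronic energy at B3LYP-D3(BJ)/def2-SVP in the gas phase.

What do the other levels give for the saddle point? A single point with the other basis set shows a barrier of 44.7 kcal/mol above the reactant at its lowest located minimum, in electronic energy at B3LYP-D3(BJ)/6-31G(d)//B3LYP-D3(BJ)/def2-SVP in the gas phase. With that basis set and a different functional, the calculation has a barrier of 45.7 kcal/mol above the reactant at its lowest located minimum, in electronic energy at M06-2X/6-31G(d)//B3LYP-D3(BJ)/def2-SVP in the gas phase. The basis set of the geometry, paired with a third functional, yields a barrier of 42.9 kcal/mol above the reactant at its lowest located minimum, in electronic energy at PBE0-D3(BJ)/def2-SVP//B3LYP-D3(BJ)/def2-SVP in the gas phase. A fourth functional on that basis set yields a barrier of 44.8 kcal/mol above the reactant at its lowest located minimum, in electronic energy at ωB97X-D/def2-SVP//B3LYP-D3(BJ)/def2-SVP in the gas phase.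

Now the two ends of the step. How do the product and the reactant stand to each other? The step carries a reaction energy that comes to 14.6 kcal/mol between the reactant and the product, each at its lowest located minimum, in electronic energy at B3LYP-D3(BJ)/def2-SVP in the gas phase. The other basis set shows a reaction energy that comes to 14.0 kcal/mol between the reactant and the product, each at its lowest located minimum, in electronic energy at B3LYP-D3(BJ)/6-31G(d)//B3LYP-D3(BJ)/def2-SVP in the gas phase. The different functional on that basis set has a reaction energy that comes to 12.7 kcal/mol between the reactant and the product, each at its lowest located minimum, in electronic energy at M06-2X/6-31G(d)//B3LYP-D3(BJ)/def2-SVP in the gas phase. The third functional yields a reaction energy that comes to 15.5 kcal/mol between the reactant and the product, each at its lowest located minimum, in electronic energy at PBE0-D3(BJ)/def2-SVP//B3LYP-D3(BJ)/def2-SVP in the gas phase. The fourth yields a reaction energy that comes to 13.1 kcal/mol between the reactant and the product, each at its lowest located minimum, in electronic energy at ωB97X-D/def2-SVP//B3LYP-D3(BJ)/def2-SVP in the gas phase.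

How far does each barrier stand from the value at the geometry's own level? For the other basis set, from B3LYP-D3(BJ)/def2-SVP to B3LYP-D3(BJ)/6-31G(d)//B3LYP-D3(BJ)/def2-SVP the barrier, counted from the reactant at its lowest located minimum, moves by 0.5 kcal/mol: the two values count as about the same; both barriers are in electronic energy in the gas phase. For the different functional on that basis set, from B3LYP-D3(BJ)/def2-SVP to M06-2X/6-31G(d)//B3LYP-D3(BJ)/def2-SVP the barrier, counted from the reactant at its lowest located minimum, rises by 1.5 kcal/mol; both barriers are in electronic energy in the gas phase. For the third functional, from B3LYP-D3(BJ)/def2-SVP to PBE0-D3(BJ)/def2-SVP//B3LYP-D3(BJ)/def2-SVP the barrier, counted from the reactant at its lowest located minimum, falls by 1.3 kcal/mol; both barriers are in electronic energy in the gas phase. For the fourth, from B3LYP-D3(BJ)/def2-SVP to ωB97X-D/def2-SVP//B3LYP-D3(BJ)/def2-SVP the barrier, counted from the reactant at its lowest located minimum, moves by 0.6 kcal/mol: the two values count as about the same; both barriers are in electronic energy in the gas phase.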